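Two reactions as drawn: `CC(C)(C)O/[C:1](=[CH:6]/[CH:8]=[N:2]/C)[CH3:9]>>CC(C)(C)O[C:1](/[CH:6]=[CH:8]\[NH:2]C)=[CH2:9]` and `C/[N:2]=[CH:8]/[CH:6]=[C:1](/c1cccc([N+](=O)[O-])c1)[CH3:9]>>C[NH:2]/[CH:8]=[CH:6]\[C:1](c1cccc([N+](=O)[O-])c1)=[CH2:9]`.

As drawn, from left to right, either reaction is a [1,5] sigmatropic shift of hydrogen from a methyl group, cis to the imine carbon and facing the lone pair of nitrogen, to the nitrogen of a 1-azadiene, giving a dienamine.

The single change between the two structures is the group on C1. The tert-butoxy member has an oxygen there, bonded to C1 and bearing a tert-butyl group. The 3-nitrophenyl member has a phenyl ring there, attached through a ring carbon, with the nitro group meta to that attachment. Everything else is drawn the same in both.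

Each reactant is built on the chain C9, C1, C6, C8, N2. C9 is a methyl carbon on C1, and H9 is one of its hydrogens. C1-C6 is a carbon-carbon double bond, C6-C8 is a single bond, C8-N2 is the imine double bond, and N2 bears a methyl group.

The same atoms react in both members. H9-N2 forms and H9-C9 breaks. Along the chain, C9-C1 rises to a double bond, C1-C6 drops to a single bond, C6-C8 rises to a double bond, and C8-N2 drops to a single bond.

C1 gains no neighbour and loses none. It is bonded directly to C9, the carbon that gives up H9, and it stands three bonds from N2, the atom that receives H9.

Each product is a dienamine with a methylene end at C9 and a nitrogen N2 bearing the former H9 and its methyl group.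

No lower barrier is named where the two lie within 1.0 kcal/mol; the geometries come from B3LYP-D3(BJ)/def2-SVP for both kinds of energy, the harmonic frequencies from the same level; all barriers here come from one level, B3LYP-D3(BJ)/def2-SVP, in the gas phase; the two barriers have the same kind of zero: the reactant at its lowest located minimum; a free energy here means 298.15 K and an ideal gas at 1 atm for every molecule.

In electronic energy, the tert-butoxy member has a barrier of 25.5 kcal/mol and the 3-nitrophenyl member one of 24.2 kcal/mol; the gap is 1.3 kcal/mol, and the lower barrier is the 3-nitrophenyl member's.

In free energy the barrier is 23.5 kcal/mol for the tert-butoxy member and 22.2 kcal/mol for the 3-nitrophenyl member, a gap of 1.3 kcal/mol with the 3-nitrophenyl member as the lower.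

The tert-butoxy member's barrier moves by -2.0 kcal/mol from electronic energy to free energy, the 3-nitrophenyl member's by -2.0 kcal/mol; the gap, the 3-nitrophenyl member's barrier less the tert-butoxy member's, stays at -1.3 kcal/mol: unchanged to the tenth.

Taking the counted pairs of the class together, 163 pairs of 135 reactions, the same change of the kind of energy moves a barrier by 1.9 kcal/mol in the median and a pair's gap by 0.3 kcal/mol, sizes without sign; eight of ten gaps move by 0.7 kcal/mol or less; 91 of the pairs have a gap that is called in electronic energy: in free energy the order is kept in 83 of these, turned round in none and too close to call in 8; this pair is among those counted.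

Should a further pair of this class come up, the gap in free energy is usually found within 0.7 kcal/mol of the gap in electronic energy; against a gap's 0.3 kcal/mol, a barrier's own median move is 1.9 kcal/mol: twice as much or more; what is counted is what the change of the kind of energy does to a pair's gap, not the error of the harmonic treatment.

This pair's gap moves by 0.0 kcal/mol, within the allowance of 0.7 kcal/mol; the order of the two holds, with the 3-nitrophenyl member the lower in electronic energy as in free energy.

How often such an estimate holds was counted on some computed cases of the class; for further cases it may hold less often.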